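How high is the barrier for a radical carbon on an aromatic ring to bond to an alkene carbon of its own side chain? Let us put the step on the board: `c1cc([c:9]c(c1O)N(C[CH:3]=[CH2:7])C(=O)C)COCc1cc(c(O)cc1)NC(C)=O>>c1(O)ccc([c:9]2[C@H:3]([CH2:7])CN(c12)C(C)=O)COCc1cc(NC(C)=O)c(cc1)O`. As drawn, the step is an attack of an aryl radical on an allyl group that closes a five-membered ring.

We read the left side. C9 is the ring carbon with the open valence. One of its ring neighbours carries the nitrogen, and the other carries the ether arm that reaches the second aromatic ring. The nitrogen bears an acetyl group and the allyl group. The alkene of that allyl group is C7-C3, with C3 as the inner carbon and C7 as the methylene end. On the right side, one bond has formed: C3-C9 closes the ring through the nitrogen. C7-C3 drops to a single bond, and C7 carries the open valence.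

Two questions about the geometry stand open. How far apart are C3 and C9 at the saddle? And how much has the alkene bond changed there? We begin with the alkene and write down C7-C3 measuring 1.32 Å at the path's start. Next to it on the board go C3-C9 measuring 2.42 Å at the transition state and C7-C3 measuring 1.34 Å in the transition state. The right of the board gets C7-C3 measuring 1.48 Å at the end of the path and C3-C9 measuring 1.52 Å at the product end of the path.

Now for the energies: the measure is gas-phase free energy (1 atm, 298 K, low modes treated after Grimme), from the minimum at the start of the path. Both geometries and energies were produced by the neural network potential OrbMol v2. For this ring closure we find a barrier that comes to 2.1 kcal/mol. And where does the step finish? On the board goes a reaction energy of -36.9 kcal/mol from start to end of the path. The path was followed from one initial conformer. The potential imitates ωB97M-V/def2-TZVPD.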